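In `[CH2:7]=[CH:8][CH:6]=[CH2:2].COc1ccccc1[CH:9]=[O:5]>>COc1ccccc1[C@@H:9]1[CH2:7][CH:8]=[CH:6][CH2:2][O:5]1` I have to make two bonds, C7-C9 and C2-O5. The aldehyde carbon C9 goes to one end of the diene. Its oxygen O5 goes to the other end. C9-O5 drops to a single bond. C7-C8 and C6-C2 drop to single bonds. C8-C6 rises to a double bond. I walk round the new ring: O5, C9, C7, C8, C6, C2, back to O5. Six atoms.

Now the second reaction: `F/[CH:2]=[CH:6]/[CH:8]=[CH2:7].COc1ccccc1[CH:9]=[O:5]>>COc1ccccc1[C@@H:9]1[CH2:7][CH:8]=[CH:6][C@H:2](F)[O:5]1`. One group differs. Fluorine stands on C2 in this fluoro member. The hydrogen member has a hydrogen there. C2 is an atom that gains a bond, the new one to O5. C7 sits at the other end of the diene.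

What does this one change do to the barrier? What does it do to each new bond? What charge does C2 carry? I take these in turn.

I start with the energy. Unless something else is named, barriers are counted from the separated molecules and given in electronic energy, in the gas phase, at ωB97M-V/def2-TZVP//B3LYP-D3(BJ)/def2-SVP. For the change itself, from the hydrogen member to the fluoro member the barrier in electronic energy above the separated molecules at ωB97M-V/def2-TZVP//B3LYP-D3(BJ)/def2-SVP in the gas phase goes down by 4.0 kcal/mol, from 24.8 kcal/mol to 20.8 kcal/mol.

Now I look at the transition states. In both members the reacting atoms form a ring of six atoms, and the shape is endo. For what comes next, the charges are IAO charges and the bond orders are of Wiberg's kind, in the IAO basis, at B3LYP-D3(BJ)/def2-SVP. On position along the path, the transition state is central in both members.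

Fluorine sits on C2. The bond to ask about next is C2-O5. How far has it come in each member? In the calculation, the share of its change in bond order that C2-O5 has made at the transition state of the fluoro member, 37%, is smaller than that at the transition state of the hydrogen member, 43%.

Then the other new bond. Does C7-C9 keep pace with C2-O5 in the hydrogen member? For that member, C7-C9 and C2-O5 are about equally far along at the transition state of the hydrogen member.

What of the remaining reacting atoms, and of C7-C9 across the pair? I compare them now. The two members are about the same in the share of its change in bond order that C7-C9 has made, the charge on C7, the charge on C9 and the charge on O5, all at the transition state.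

The atom carrying the group is still open. How much charge sits on C2? The charge on C2 at the transition state of the hydrogen member, -0.12 e, is more negative than that at the transition state of the fluoro member, 0.30 e.

Now the end of the step. Where does each member land once the ring has closed? The reaction energy in electronic energy between the separate, relaxed molecules of the two sides at ωB97M-V/def2-TZVP//B3LYP-D3(BJ)/def2-SVP in the gas phase for the fluoro member, -29.8 kcal/mol, is lower than that for the hydrogen member, -24.9 kcal/mol.

Last, I take the same pair of barriers from the geometry's own method. The barrier in electronic energy above the separated molecules at B3LYP-D3(BJ)/def2-SVP in the gas phase for the fluoro member, 16.2 kcal/mol, is lower than that for the hydrogen member, 20.0 kcal/mol.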